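In `C[C@@H:2]([OH:5])[CH2:9][O:8]N>>C[C@H:2]([O:8]N)[CH2:9][OH:5]`, a methyl group, a hydrogen and the hydroxyl oxygen O5 sit on C2, while the neighbouring methylene carbon C9 bears O8, and O8 carries an amino group. The steps of one class all share one pattern of changing bonds between the same elements; in this step two carbon-oxygen bonds form and two carbon-oxygen bonds break; the members are steps that start from one molecule, taken from two public data sets and computed anew. Of a structure only the changing bonds, and which of them have an atom in common, decide on membership; 9 non-hydrogen atoms is the largest member's size. The reactant `C[C@@H:2]([OH:5])[CH2:9][O:8]N` is a secondary alcohol on a chain of three carbons, with an aminooxy group at the end carbon C9. C2 is a stereocentre bonded directly to C9, and the two oxygens stand on these adjacent carbons. O5 bears the hydroxyl hydrogen; O8 has no hydrogen and links C9 to the nitrogen. The step exchanges the two oxygens between the two carbons. The C2-O5 bond breaks and the C9-O8 bond breaks. At the saddle point the reacting atoms C2, O5, C9 and O8 form a ring of four atoms. The product `C[C@@H:2]([CH2:9][OH:5])[O:8]N` has C2-O8 and C9-O5 as new bonds: C2 bears the aminooxy group and the methyl group, C9 bears the hydroxyl group, and the compound is a primary alcohol. In this class one molecule passes through the saddle point; level, geometries and harmonic frequencies: B3LYP-D3(BJ)/def2-SVP; an ideal gas, 298.15 K, 1 atm; barriers count from the minimum at the reactant end of the path. Zero-point energy, thermal enthalpy and entropy all change on the way up; the first two changes, and minus the temperature times the third, make the electronic barrier a free energy of activation. This step's barrier goes from 83.0 kcal/mol in electronic energy to 79.6 kcal/mol in free energy: by -3.4 kcal/mol. The entropy term alone comes to -0.3 kcal/mol: a single molecule keeps its translation and nearly all its rotation on the way to the saddle point. 127 steps counted for the class: a median correction of -3.5 kcal/mol, four in five between -4.9 kcal/mol and -2.6 kcal/mol; this step's correction lies inside that range. On a further step of the class take 3.5 kcal/mol off the electronic barrier and keep a margin of 1.4 kcal/mol: that held in at least four of five counted steps. Tried on this step: 83.0 kcal/mol with 3.5 kcal/mol taken off comes to 79.5 kcal/mol; the calculation gives 79.6 kcal/mol: 0.1 kcal/mol off, inside the margin.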